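`O=[CH:7][O:3]N[CH:4]=[O:2]`

Groups, for my own later reading: one formyl group sits on the nitrogen, a second sits on O3, and O3 is bonded to that same nitrogen: `O=[CH:7][O:3]N[CH:4]=[O:2]>>O=[CH:7][O:2][C@@H:4]1N[O:3]1`. What changes in this step is this: two carbon-oxygen bonds form, a carbon-oxygen bond breaks and a carbon-oxygen double bond becomes a single bond; the class of this step holds steps that start from one molecule, taken from two public data sets and computed anew, that share one pattern of such changes with it. The sorting looks at the changing bonds and at which of them share an atom, at nothing beyond in the molecule; the members hold up to 10 non-hydrogen atoms.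

The reactant is an open chain of six non-hydrogen atoms with a carbonyl oxygen at each end. Walking along it: the unlabelled carbonyl oxygen, C7 with its hydrogen, O3, the nitrogen with its hydrogen, C4 with its hydrogen, and O2. C7 has a double bond to its own oxygen and a single bond to O3. C4 has a double bond to O2 and a single bond to the nitrogen. In this step C7-O3 breaks and the new bond C7-O2 forms, which hands the formyl group at C7 from O3 over to O2. C4-O3 forms in the same step, and C4-O2 drops to a single bond. At the saddle point the reacting atoms C4, O2, C7 and O3 form a ring of four atoms. New in the product is a ring of three atoms, made of C4, the nitrogen and O3. C4 is now a stereocentre, and its fourth neighbour besides its hydrogen and the ring atoms is O2, which bears the formyl group.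

Both barriers are electronic energies in the gas phase, counted from the minimum at the reactant end of the path, on geometries from B3LYP-D3(BJ)/def2-SVP. This step's barrier is 66.3 kcal/mol at M06-2X/def2-TZVP and 63.9 kcal/mol at ωB97M-V/def2-TZVP: it moves by -2.4 kcal/mol. Among the 72 steps of its class computed alike the median move is -3.0 kcal/mol; between -3.9 kcal/mol and -2.4 kcal/mol lie eight of ten: this step lies at the upper edge of that span. For a next step of this class computed alike, add the class's median to its barrier at M06-2X/def2-TZVP and allow 0.9 kcal/mol either way for the barrier at ωB97M-V/def2-TZVP: eight of ten or more of the counted steps lay inside. This step's own barriers, 66.3 kcal/mol at M06-2X/def2-TZVP and 63.9 kcal/mol at ωB97M-V/def2-TZVP, differ by 2.4 kcal/mol; the class's median added gives a sum of 63.3 kcal/mol, 0.6 kcal/mol away: within the allowance. The 72 steps counted include this step.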